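Two small molecules go into this ring synthesis: the diene `[CH2:4]=[CH:2][C:5](=[CH2:8])F` and the aldehyde `[O:6]=[CH:7]Cc1cccc(F)c1`. Draw the product in a notebook and the question is plain: which end of the diene meets which end of the carbonyl group? In the diene, C5 carries the fluorine and is double-bonded to the methylene end C8, while C2 links C5 to the other methylene end, C4. In the aldehyde, C7 is the carbonyl carbon and O6 its oxygen. C7 also carries a methylene group joined to a fluorinated benzene ring, and that whole group stays on C7 as the side chain of the product.

Two bonds must form, and they can form in two ways. On the meta side, C8 joins C7 and C4 joins O6, as drawn in `F[C:5]([CH:2]=[CH2:4])=[CH2:8].Fc1cccc(C[CH:7]=[O:6])c1>>Fc1cccc(C[C@@H:7]2[CH2:8][C:5](F)=[CH:2][CH2:4][O:6]2)c1`. On the para side the diene ends swap partners, with C4 joining C7 and C8 joining O6, as drawn in `F[C:5]([CH:2]=[CH2:4])=[CH2:8].Fc1cccc(C[CH:7]=[O:6])c1>>Fc1cccc(C[C@@H:7]2[CH2:4][CH:2]=[C:5](F)[CH2:8][O:6]2)c1`. Either way a six-membered ring closes with one oxygen in it, C7-O6, C2-C4 and C5-C8 drop to single bonds, and the bond between C2 and C5 rises to a double bond. The two products differ in where C8 stands: between C5 and C7 on the meta side, between C5 and O6 on the para side.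

Each side then has an exo and an endo form, which makes four paths: exo meta, endo meta, endo para and exo para. At every transition state the reacting atoms form a ring of six atoms. Three things are open. What do the four transition states look like? How high is each barrier? And what goes with the barrier?

The bond orders are of Wiberg's kind, in the IAO basis, at B3LYP-D3(BJ)/def2-SVP. How far have the two new bonds come on each path? Beginning on the meta side, the optimised exo structure has C8-C7 at 2.03 Å and C4-O6 at 2.07 Å at the transition state of the exo meta path, and on average the two forming bonds stand at 42% of their change in bond order. Its endo partner shows C8-C7 at 2.05 Å and C4-O6 at 2.02 Å at the transition state of the endo meta path, and on average the two forming bonds stand at 42% of their change in bond order. Turning to the para side, the endo structure has C4-C7 at 2.01 Å and C8-O6 at 2.06 Å at the transition state of the endo para path, and on average the two forming bonds stand at 43% of their change in bond order. The exo structure there has C4-C7 at 2.03 Å and C8-O6 at 2.05 Å at the transition state of the exo para path, and on average the two forming bonds stand at 43% of their change in bond order.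

Now the heights. What follows is electronic energy at ωB97M-V/def2-TZVP on geometries from B3LYP-D3(BJ)/def2-SVP in the gas phase, with each barrier counted from the separated molecules, wherever nothing else is named. The calculation places the four paths in rising order of the barrier in electronic energy above the separated molecules at ωB97M-V/def2-TZVP//B3LYP-D3(BJ)/def2-SVP in the gas phase: the endo meta path, 22.4 kcal/mol, and the exo meta path, 23.2 kcal/mol, about the same; the endo para path, 27.5 kcal/mol, and the exo para path, 28.2 kcal/mol, about the same. The series spans a range of 5.8 kcal/mol between the lowest and the highest value of the barrier in electronic energy above the separated molecules at ωB97M-V/def2-TZVP//B3LYP-D3(BJ)/def2-SVP in the gas phase in the series.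

Which of the two meta forms carries the verdict? Here the barrier in electronic energy above the separated molecules at ωB97M-V/def2-TZVP//B3LYP-D3(BJ)/def2-SVP in the gas phase of the endo meta path and that of the exo meta path lie 0.8 kcal/mol apart, which counts as about the same. The endo meta path and the exo meta path lie too close to name a winner. Across the two sides, the barrier in electronic energy above the separated molecules at ωB97M-V/def2-TZVP//B3LYP-D3(BJ)/def2-SVP in the gas phase of the endo para path lies 5.1 kcal/mol above that of the endo meta path. Beside the exo form on the para side, the barrier in electronic energy above the separated molecules at ωB97M-V/def2-TZVP//B3LYP-D3(BJ)/def2-SVP in the gas phase of the endo meta path lies 5.8 kcal/mol below that of the exo para path.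

What of the transition states themselves? Where on its path does each one stand? In the computed structures, the transition state is central in all four paths. Which new bond has come further on the exo meta path? There, at the transition state of the exo meta path, C8-C7 is further along than C4-O6. How evenly do the two new bonds grow? The meta pair shows a synchronicity of 0.81 at the transition state of the exo meta path and a synchronicity of 0.86 at the transition state of the endo meta path. The para pair shows a synchronicity of 0.83 at the transition state of the endo para path and a synchronicity of 0.86 at the transition state of the exo para path.

Now the products: the calculation ranks the four paths in rising order of the reaction energy in electronic energy between the separate, relaxed molecules of the two sides at ωB97M-V/def2-TZVP//B3LYP-D3(BJ)/def2-SVP in the gas phase: the endo meta path, -28.6 kcal/mol, and the exo meta path, -28.6 kcal/mol, about the same; the endo para path, -27.4 kcal/mol, and the exo para path, -27.0 kcal/mol, about the same. Does the reaction energy go along with the barrier here?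

Among the four paths, in every pair that differs in both, the lower barrier in electronic energy above the separated molecules at ωB97M-V/def2-TZVP//B3LYP-D3(BJ)/def2-SVP in the gas phase goes with the lower reaction energy between the separate, relaxed molecules of the two sides.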